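In `F/[CH:6]=[CH:9]/[CH:5]=[CH2:8].Fc1cccc(C[CH:4]=[O:1])c1>>Fc1cccc(C[C@@H:4]2[CH2:8][CH:5]=[CH:9][C@@H:6](F)[O:1]2)c1`, two bonds have to be made: C8-C4 and C6-O1. C8 is the methylene end of the diene `[CH2:8]=[CH:5]/[CH:9]=[CH:6]/F`, and C6, at its other end, carries the fluorine. C4 and O1 are the two atoms of the carbonyl group in `[O:1]=[CH:4]Cc1cccc(F)c1`, and C4 also carries the methylene link to the fluorinated benzene ring. Three bonds drawn double lose that status: C4-O1 drops to a single bond, C8-C5 drops to a single bond, and C9-C6 drops to a single bond. Between them, C5-C9 rises to a double bond. The product therefore holds a six-membered ring, running O1, C4, C8, C5, C9, C6. The step drawn here, read from left to right, is a hetero-Diels-Alder reaction of a diene with a heterodienophile.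

The saddle point of this step and the minima on both sides were optimised at B3LYP-D3(BJ)/def2-SVP, in gas phase. At that saddle point the reacting atoms form a ring of six atoms, and the transition state is exo. The other levels discussed here are single points on those structures. This discussion concerns one saddle point and these levels alone, and it ranks none of them. Three questions remain open. How high is the barrier at each level? What reaction energy does each level give? By how much does each single point differ from the barrier at the level of the optimisation?

Unless something else is named, barriers are counted from the separated molecules and given in electronic energy, in the gas phase, at B3LYP-D3(BJ)/def2-SVP. For the optimised structures themselves, the step carries a barrier of 14.9 kcal/mol at B3LYP-D3(BJ)/def2-SVP in the gas phase, in electronic energy, above the separated molecules. The first single point brings a barrier of 19.8 kcal/mol at B3LYP-D3(BJ)/def2-TZVP//B3LYP-D3(BJ)/def2-SVP in the gas phase, in electronic energy, above the separated molecules. A change of method then gives a barrier of 19.8 kcal/mol at M06-2X/6-311+G(d,p)//B3LYP-D3(BJ)/def2-SVP in the gas phase, in electronic energy, above the separated molecules. The remaining single point comes to a barrier of 21.0 kcal/mol at M06-2X/def2-TZVP//B3LYP-D3(BJ)/def2-SVP in the gas phase, in electronic energy, above the separated molecules.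

Now the far side of the step, where the product lies. Starting again from the optimised structures, the calculation finds a reaction energy of -36.4 kcal/mol at B3LYP-D3(BJ)/def2-SVP in the gas phase, in electronic energy, between the separate, relaxed molecules of the two sides. The first single point brings a reaction energy of -29.2 kcal/mol at B3LYP-D3(BJ)/def2-TZVP//B3LYP-D3(BJ)/def2-SVP in the gas phase, in electronic energy, between the separate, relaxed molecules of the two sides. Next stands a reaction energy of -38.5 kcal/mol at M06-2X/6-311+G(d,p)//B3LYP-D3(BJ)/def2-SVP in the gas phase, in electronic energy, between the separate, relaxed molecules of the two sides. The series closes with a reaction energy of -37.4 kcal/mol at M06-2X/def2-TZVP//B3LYP-D3(BJ)/def2-SVP in the gas phase, in electronic energy, between the separate, relaxed molecules of the two sides.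

That leaves the barriers, taken one at a time against the number from the optimisation. Set against B3LYP-D3(BJ)/def2-SVP, B3LYP-D3(BJ)/def2-TZVP//B3LYP-D3(BJ)/def2-SVP raises the barrier, counted from the separated molecules, by 4.9 kcal/mol; both barriers are in electronic energy in the gas phase. In the next case, set against B3LYP-D3(BJ)/def2-SVP, M06-2X/6-311+G(d,p)//B3LYP-D3(BJ)/def2-SVP raises the barrier, counted from the separated molecules, by 4.9 kcal/mol; both barriers are in electronic energy in the gas phase. Finally, set against B3LYP-D3(BJ)/def2-SVP, M06-2X/def2-TZVP//B3LYP-D3(BJ)/def2-SVP raises the barrier, counted from the separated molecules, by 6.1 kcal/mol; both barriers are in electronic energy in the gas phase.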